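`O=[C:11]1[C@@H:9]2[CH:6]=[C:1](C(F)(F)F)[C@H:4]([O:3]1)[CH:8]=[C:5]2c1cccs1>>O=[C:11]=[O:3].FC(F)(F)[c:1]1[cH:6][cH:9][c:5](-c2cccs2)[cH:8][cH:4]1`

`C[C:1]1=[CH:6][C@@H:9]2[C:11](=O)[O:3][C@H:4]1[CH:8]=[C:5]2c1cccs1>>C[c:1]1[cH:6][cH:9][c:5](-c2cccs2)[cH:8][cH:4]1.O=[C:11]=[O:3]`

The two reactions shown share their class: either one, taken from left to right as drawn, is a retro-Diels-Alder loss of carbon dioxide from the bicyclic adduct of a 2-pyrone and an alkyne.

Both reactions start from the same bicyclic frame, with a thiophene ring on C5, and both give carbon dioxide as one of their two products. The left-hand side of the trifluoromethyl member and of the methyl member is a single molecule. Its bridgeheads, C9 and C4, are linked by three bridges: C6 and C1, with a double bond C6-C1; C5 and C8, with a double bond C5-C8; and the ester unit of C11 and O3. The right-hand side holds two molecules: carbon dioxide, built on C11 and O3, and a benzene ring made up of C1, C6, C9, C5, C8 and C4. Two bonds break in each reaction, C9-C11 and C4-O3. O3-C11 rises to a double bond. C9-C6, C9-C5, C1-C4 and C4-C8, drawn single on the left-hand side, gain double-bond character as bonds of the benzene ring, and C6-C1 and C5-C8 become bonds of that ring as well.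

The one change between the members is the group on C1: a trifluoromethyl group in the trifluoromethyl member, a methyl group in the methyl member. On the left-hand side, C1 belongs to neither breaking bond. It is bonded to C4, one end of C4-O3, and stands two bonds from C9, the end of C9-C11. On the right-hand side the group stands on the same C1, a ring carbon between C4 and C6, across the ring from C5.

The level B3LYP-D3(BJ)/def2-SVP and electronic energy are common to the four reaction energies; which member has the lower, that is the more negative, reaction energy is said only for differences above 1.0 kcal/mol; for both members the reaction energy is taken between the separate, relaxed molecules of the two sides, right-hand side less left-hand side; structures are not part of the comparison: reactants and products are the gas-phase ones in both media.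

The reaction energies in the gas phase are -46.8 kcal/mol (the trifluoromethyl member) and -44.1 kcal/mol (the methyl member); the trifluoromethyl member's reaction energy is the lower of the two, by 2.7 kcal/mol.

In a conductor-like polarizable continuum model of toluene the reaction energy of the trifluoromethyl member is -45.3 kcal/mol and that of the methyl member -42.3 kcal/mol: a difference of 3.0 kcal/mol, and the trifluoromethyl member lies lower.

The difference, the methyl member's reaction energy less the trifluoromethyl member's, is itself a reaction energy: that of a formal exchange, the methyl member's reaction run forwards and the trifluoromethyl member's run backwards.

The trifluoromethyl member's reaction energy shifts by +1.5 kcal/mol between the gas phase and the conductor-like model of toluene; the methyl member's shifts by +1.8 kcal/mol: the difference goes from +2.7 kcal/mol to +3.0 kcal/mol, a change of 0.3 kcal/mol.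

From 245 reactions of this class 326 pairs were formed and counted: signs aside, the median is 1.6 kcal/mol for a reaction energy's shift and 0.1 kcal/mol for a difference's change, and 0.3 kcal/mol bounds the change in eight pairs out of ten; a lower member can be named in the gas phase in 247 pairs: in the conductor-like model of toluene the same member is lower in 239, the other in none, and the call is too close in 8; that count includes this pair.

For a pair of the class that was not counted, the difference in the gas phase serves as the estimate in the conductor-like model of toluene, to within 0.3 kcal/mol eight times out of ten; in 239 of the 247 ranked pairs the lower member stays the same; the 0.1 kcal/mol of a difference compares with 1.6 kcal/mol for a reaction energy on its own: at least double; the 0.3 kcal/mol reflects how the differences scatter, not how accurate the continuum model is.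

Carried over unchanged, this pair's difference would be off by 0.3 kcal/mol, within the 0.3 kcal/mol allowed; and the trifluoromethyl member keeps the lower reaction energy from the gas phase to the conductor-like model of toluene.

How often such an estimate holds was counted on some computed cases of the class; for further cases it may hold less often.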